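Student: How high is the barrier of this step, and how far does the number differ from one level of theory to another?

Tutor: Let us begin with the drawing: `COC(=O)[C:5](C#N)=[N+:2]=[N-:6].FC(F)(F)[N:8]=[CH2:9]>>COC(=O)[C@@:5]1(C#N)[N:2]=[N:6][N:8](C(F)(F)F)[CH2:9]1`. On the left, C5 carries an ester group and a cyano group. It is double-bonded to N2, which is double-bonded in turn to the terminal N6. N2 bears the positive formal charge and N6 the negative one. In the second molecule, N8 carries the trifluoromethyl group and is double-bonded to C9, a methylene end. On the right, C5 still holds its ester and cyano groups, and a five-membered ring runs through C5, N2, N6, N8 and C9.

As drawn, from left to right, this step is a 1,3-dipolar cycloaddition of a diazo compound to an imine. Two bonds form, C5-C9 and N6-N8. C5-N2 drops to a single bond, and so does C9-N8.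

The saddle point and the minima on both sides were optimised at B3LYP-D3(BJ)/def2-SVP, and every other level here is a single point on those structures. At the saddle point the reacting atoms form a ring of five atoms. The saddle point is s-trans: the non-reacting carbonyl group on C5 has its oxygen on the side of its bond to C5 away from the double bond C5-N2.

Three questions are open. How high does the saddle point lie at the level of its own geometry? What do the two other levels give for the same structures? And by how much does each of them differ from the first?

The setting, unless another is named: electronic energy, B3LYP-D3(BJ)/def2-SVP, the gas phase, with a barrier measured from the separated molecules. The calculation starts us off with a barrier that comes to 16.7 kcal/mol above the separated molecules, in electronic energy at B3LYP-D3(BJ)/def2-SVP in the gas phase. The first single point yields a barrier that comes to 22.5 kcal/mol above the separated molecules, in electronic energy at M06-2X/def2-TZVP//B3LYP-D3(BJ)/def2-SVP in the gas phase. The second single point delivers a barrier that comes to 19.0 kcal/mol above the separated molecules, in electronic energy at PBE0-D3(BJ)/def2-TZVP//B3LYP-D3(BJ)/def2-SVP in the gas phase.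

Now turn to the far end of the step, where the ring stands complete. The optimised structures give a reaction energy that comes to -14.1 kcal/mol between the separate, relaxed molecules of the two sides, in electronic energy at B3LYP-D3(BJ)/def2-SVP in the gas phase. The first single point supplies a reaction energy that comes to -12.0 kcal/mol between the separate, relaxed molecules of the two sides, in electronic energy at M06-2X/def2-TZVP//B3LYP-D3(BJ)/def2-SVP in the gas phase. The second supplies a reaction energy that comes to -17.7 kcal/mol between the separate, relaxed molecules of the two sides, in electronic energy at PBE0-D3(BJ)/def2-TZVP//B3LYP-D3(BJ)/def2-SVP in the gas phase.

Back to the saddle point, for your second question, with the levels in the same order. Going from B3LYP-D3(BJ)/def2-SVP to M06-2X/def2-TZVP//B3LYP-D3(BJ)/def2-SVP, in electronic energy in the gas phase, raises the barrier, counted from the separated molecules, by 5.8 kcal/mol. Going from B3LYP-D3(BJ)/def2-SVP to PBE0-D3(BJ)/def2-TZVP//B3LYP-D3(BJ)/def2-SVP, in electronic energy in the gas phase, raises the barrier, counted from the separated molecules, by 2.3 kcal/mol.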